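In `C[CH:6]([C:4](=O)[OH:7])/[CH:8]=[N:5]/O>>C/[CH:6]=[CH:8]\[NH:5]O.O=[C:4]=[O:7]` the bonds to make and break are these: N5-H7 forms, O7-H7 breaks and C6-C4 breaks. What is called its class here: steps of two public data sets, computed anew, whose bonds form, break and change in order between the same elements and in the same pattern as this one's.

The reactant, `C[CH:6](/[CH:8]=[N:5]/O)[C:4](=O)[OH:7]`, carries a carboxylic acid and an oxime on one carbon chain, and it holds no ring as drawn. C6 is the branch point: it bears a methyl group, one hydrogen, the carboxyl carbon C4 and the oxime carbon C8. C4 bears a carbonyl oxygen and the hydroxyl oxygen O7, and O7 bears H7. C8 bears one hydrogen and is double-bonded to N5. N5 bears a hydroxyl group, drawn trans to C6 across the C8-N5 double bond. The methyl group, the hydroxyl oxygen on N5 and the carbonyl oxygen on C4 carry no labels in the reaction: they are substituents on the reacting atoms.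

The chain from O7 to N5 runs through C4, C6 and C8. At the saddle point the reacting atoms O7, C4, C6, C8, N5 and H7 form a ring of six atoms.

Three bonds change order as well: C4-O7 rises to a double bond, C6-C8 rises to a double bond, and C8-N5 drops to a single bond.

The products are `C/[CH:6]=[CH:8]\[NH:5]O` and carbon dioxide, `O=[C:4]=[O:7]`. What is new in the first is a hydroxylamine nitrogen: N5 now bears the former H7 and its hydroxyl group, and it stands on an alkene carbon, with the methyl group on C6 and N5 on C8 drawn cis. C4 is now the carbon of carbon dioxide, with O7 as one of its two oxygens.

Geometries from B3LYP-D3(BJ)/def2-SVP; on them electronic energies in the gas phase, barriers from the minimum at the reactant end of the path. 30.3 kcal/mol at M06-2X/def2-TZVP, 30.6 kcal/mol at ωB97M-V/def2-TZVP: this step's barrier moves by +0.3 kcal/mol between the two. The class's own record, 31 steps computed alike: a median move of +0.5 kcal/mol, eight of ten from -0.1 kcal/mol to +1.4 kcal/mol: this step lies inside that span. Between M06-2X/def2-TZVP and ωB97M-V/def2-TZVP the class's median move is small, +0.5 kcal/mol: on a next step of this class computed alike it is the allowance that counts: 0.9 kcal/mol around the barrier at M06-2X/def2-TZVP with the median added, as in eight of ten or more of these steps. This step's own sum, 30.8 kcal/mol, misses its barrier at ωB97M-V/def2-TZVP by 0.2 kcal/mol: within the allowance; with nothing added the two barriers lie 0.3 kcal/mol apart; this step is one of the 31 steps counted.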